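Which groups sit on or next to the reacting atoms can be read from the drawn reaction, `CO[C:2]1=[CH:6][C:9](=O)[C@H:5]1CC#N>>CO/[C:2]([CH:6]=[C:9]=O)=[CH:5]\CC#N`. The reactant is a four-membered carbocycle with a ketone in the ring. In the ring, C2 carries a methoxy group and is double-bonded to C6, which bears one hydrogen. C9 is the carbonyl carbon, bonded to both C6 and C5. C5 is a stereocentre that bears one hydrogen and a methylene group ending in the cyano group.

Reading across the arrow, C9-C5 breaks and the ring is gone. C9-C6 rises to a double bond, C2-C5 rises to a double bond, and C6-C2 drops to a single bond. The methoxy group stays on C2, and the oxygen stays on C9, which now has double bonds on both sides.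

As drawn, from left to right, this step is an electrocyclic ring opening of a cyclobutenone to a vinylketene.

What stands between the two ends of this path? How high is the saddle point, from which starting point is that height counted, and what becomes of the figure when the same structures are taken to other levels? Energies are given in electronic energy at ωB97M-V/def2-TZVP//B3LYP-D3(BJ)/def2-SVP in the gas phase, unless something else is named, and a barrier is counted from the reactant at its lowest located minimum. In the calculation, the ring opening has a 26.7 kcal/mol barrier in electronic energy above the reactant at its lowest located minimum at ωB97M-V/def2-TZVP//B3LYP-D3(BJ)/def2-SVP in the gas phase.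

A second starting point lies on the path itself. From the saddle point, the path runs down to a minimum of its own at the reactant end. From this point, the calculation yields a 26.3 kcal/mol barrier in electronic energy above the minimum at the reactant end of the path at ωB97M-V/def2-TZVP//B3LYP-D3(BJ)/def2-SVP in the gas phase.

Now the geometries stay fixed and the energy method changes. Across the four levels at hand, the barrier in electronic energy above the reactant at its lowest located minimum in the gas phase, always with the saddle point and the minima on both sides as optimised at B3LYP-D3(BJ)/def2-SVP, comes to 23.3 kcal/mol at B3LYP-D3(BJ)/def2-SVP, 25.2 kcal/mol at PBE0-D3(BJ)/def2-TZVP, 27.8 kcal/mol at ωB97X-D/6-311+G(d,p) and 26.7 kcal/mol at ωB97M-V/def2-TZVP. Each single-point level can also be set against the level of the optimisation. Going from B3LYP-D3(BJ)/def2-SVP to PBE0-D3(BJ)/def2-TZVP//B3LYP-D3(BJ)/def2-SVP, in electronic energy in the gas phase, raises the barrier, counted from the reactant at its lowest located minimum, by 1.9 kcal/mol. In the same way, going from B3LYP-D3(BJ)/def2-SVP to ωB97X-D/6-311+G(d,p)//B3LYP-D3(BJ)/def2-SVP, in electronic energy in the gas phase, raises the barrier, counted from the reactant at its lowest located minimum, by 4.5 kcal/mol.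

That leaves the far end of the path, the vinylketene `CO/C(C=C=O)=C\CC#N`. The step has a reaction energy of 7.6 kcal/mol in electronic energy between the minima at the two ends of the path at ωB97M-V/def2-TZVP//B3LYP-D3(BJ)/def2-SVP in the gas phase. It also has a reaction energy of 5.8 kcal/mol in electronic energy between the minima at the two ends of the path at B3LYP-D3(BJ)/def2-SVP in the gas phase.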